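The bonds to be made and broken can be read from the drawn reaction: `N#Cc1ccc(O[C@H]2CN(S(=O)(=O)c3ccc(Cl)cn3)C[C@@]2(CO)[OH:7])cc1F.CN(C)c1cc[n+:2]([C:6](C)=O)cc1.CC(=O)[O-:9]>>C[C:6](=O)[O:7][C@]1(CO)CN(S(=O)(=O)c2ccc(Cl)cn2)C[C@@H]1Oc1ccc(C#N)c(F)c1.CC(=O)[OH:9].CN(C)c1cc[n:2]cc1`. O7-C6 and H7-O9 form; C6-N2 and O7-H7 break. In kind, the step is an acyl transfer from an acyl pyridinium ion to an alcohol, with a carboxylate taking the proton.

What stands around these atoms? The substrate has a five-membered ring with one nitrogen, and that nitrogen bears a sulfonyl group. O7 is bonded to a ring carbon that also bears a hydroxymethyl group, and the neighbouring ring carbon bears an aryl ether oxygen. H7 is the hydrogen on O7. The hydroxyl of the hydroxymethyl group appears unchanged in the product. C6 carries a methyl group and a carbonyl oxygen. N2 is the positively charged nitrogen of a pyridinium ring that also bears a dimethylamino group, and O9 is the negatively charged oxygen of the acetate.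

The drawing gives no lengths and no energies, and a careful reader has to ask for each. At the saddle point, is C6 bonded to O7, to N2, or to both? Where does H7 stand: on O7, on O9, or between them?

What do these bonds measure away from the saddle point? The calculation finds C6-N2 measuring 1.46 Å at the path's reactant end and O7-H7 measuring 1.00 Å at the reactant end. Its products show O7-C6 measuring 1.36 Å in the path's last minimum and H7-O9 measuring 1.01 Å at the product end of the path.

Now the saddle point itself, which has to be judged against those values. The optimised structure shows lengths of 1.76 Å for O7-C6 and 1.02 Å for H7-O9 and 1.58 Å for C6-N2 and 1.58 Å for O7-H7 in the transition structure.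

Lengths alone leave open how far each bond has changed. For that question, bond orders are Wiberg values, from GFN2-xTB. What of the new bonds, O7-C6 and H7-O9? The transition state shows an O7-C6 bond order of 0.51 at the saddle point and an H7-O9 bond order of 0.73. And what of the bonds that are lost, C6-N2 and O7-H7? Here the computed structure shows a C6-N2 bond order of 0.75 and an O7-H7 bond order of 0.11.

Only the energies remain to be asked for. For these, counting starts at the starting minimum, with gas-phase electronic energy; at the start of the path the molecules lie together as a single complex. The origin of both energies and geometries is a neural network potential, OrbMol v2. The potential approximates ωB97M-V with def2-TZVPD. The electronic energies were corrected by a small network taught on like steps at the potential's target DFT level. How high is the barrier? The computation finds a 12.7 kcal/mol barrier. And where does the step end? For the whole step, the computed result is an energy change of -13.9 kcal/mol between the path's two minima, with the products still together as one complex. One arrangement and conformer of the partners was followed, and a lower one may exist. Zero-point energy is not part of the electronic energies, while a hydrogen moves in this step. A hydrogen bond that is not drawn joins the former H7 to N2 at the end. The drawing leaves out a hydrogen bond from a hydroxyl hydrogen of the substrate that stays on its atom to O9, present at the start. The path ends with the pyridine off the carbon, and a shallow adduct in between cannot be ruled out at the reference level.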